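`C[N:6]=[C:7]=[N:9]c1ccc([N+](=O)[O-])cc1.[O:2]=[CH:5][OH:4]`

Which bonds does this step make and break, and what reaction energy belongs to it? A methyl group sits on N6 and a para-nitrophenyl ring sits on N9, the two nitrogens on either side of the central carbon C7 of the carbodiimide `C[N:6]=[C:7]=[N:9]c1ccc([N+](=O)[O-])cc1`. A single hydrogen sits on C5 of the carboxylic acid `[O:2]=[CH:5][OH:4]`, the carbon that carries the carbonyl oxygen O2 and the hydroxyl oxygen O4, and the acidic hydrogen H4 stands on O4. The left side thus holds two molecules, and the right side holds one, `C/[N:6]=[C:7](/[NH:9]c1ccc([N+](=O)[O-])cc1)[O:2][CH:5]=[O:4]`.

The step drawn here, read from left to right, is an addition of a carboxylic acid to a carbodiimide over a ring of six, giving the O-acylisourea.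

Two bonds are new on the product side: C7-O2, between the central carbon and the former carbonyl oxygen of the acid, and N9-H4, between the aryl-bearing nitrogen and the acidic hydrogen. One bond is gone: O4-H4. The two nitrogens of the carbodiimide carry different groups, and the former H4 is drawn on N9, the one with the aryl ring, and not on N6, the one with the methyl group. N9-C7 drops to a single bond. In the acid part, O2-C5 drops to a single bond and C5-O4 rises to a double bond. The two oxygens exchange roles: O2 now bridges C5 and C7, and O4 is now the carbonyl oxygen on C5.

The two reaction energies told here are taken between the separate, relaxed molecules of the two sides, as the product side's energy less the reactant side's; the class is one in which two molecules become one; the level is B3LYP-D3(BJ)/def2-SVP in the gas phase, for geometries and harmonic frequencies too; for the free energies every species is an ideal gas at 1 atm and 298.15 K; the entropy term is minus the temperature times the change of entropy, product side less reactant side, a plus sign for entropy lost. This step's reaction energy: -19.6 kcal/mol in electronic energy, -3.9 kcal/mol in free energy; the correction is +15.7 kcal/mol. The entropy term, taken alone, is +13.6 kcal/mol: joining two molecules into one turns translation and rotation into vibration; the rest of the correction, +2.1 kcal/mol, is zero-point energy and thermal enthalpy. Whatever the class, over 30,148 computed steps in which two molecules become one, the largest with 28 non-hydrogen atoms, the median correction is +18.1 kcal/mol, four in five from +16.0 kcal/mol to +19.8 kcal/mol; for a step whose class is not counted, that gives the rule by the count of molecules: electronic reaction energy plus 18.1 kcal/mol, margin 2.1 kcal/mol. The margin is too narrow for some kinds of joining, though, whose correction is only about 15 kcal/mol. Among 71 counted steps of this class the median correction is +15.3 kcal/mol; +14.6 kcal/mol to +16.4 kcal/mol holds four in five; this step lies inside that range. The class's own rule puts the reaction energy in free energy of a further step of the class at its electronic reaction energy plus 15.3 kcal/mol, margin 1.1 kcal/mol, and at least four in five of the counted corrections lie that near the median; a margin here is on the correction alone, not on the reaction energy's own accuracy. Here the rule by the count of molecules yields -1.5 kcal/mol and the calculation -3.9 kcal/mol: a gap of 2.4 kcal/mol, outside that rule's margin of 2.1 kcal/mol. The class's rule, worked likewise: -19.6 kcal/mol plus 15.3 kcal/mol gives -4.3 kcal/mol, and that lies 0.4 kcal/mol from the computed -3.9 kcal/mol, inside the class's margin of 1.1 kcal/mol; the nearer estimate is the class's.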